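`C[CH2:7][OH:4].COc1ccccc1[C:5](C(F)F)=[O:9]>>C[CH:7]=[O:4].COc1ccccc1[C@H:5](C(F)F)[OH:9]`

`C[CH2:7][OH:4].FC(F)[C:5](c1cccc(C(F)(F)F)c1)=[O:9]>>C[CH:7]=[O:4].FC(F)[C@H:5](c1cccc(C(F)(F)F)c1)[OH:9]`

As drawn, from left to right, either reaction is an uncatalysed transfer of two hydrogens from an alcohol to a carbonyl group.

What stays the same in both reactions is the alcohol, the bonds that change and the difluoromethyl group. The alcohol is ethanol, `C[CH2:7][OH:4]`: C7 carries a methyl group, H7, a second hydrogen and O4, and O4 carries H4. Its partner in the 2-methoxyphenyl member and in the 3-(trifluoromethyl)phenyl member alike is an aryl difluoromethyl ketone, in which the carbonyl carbon C5 is double-bonded to O9 and bears the difluoromethyl group. H7-C5 forms and H4-O9 forms. H7-C7 breaks and O4-H4 breaks. C7-O4 rises to a double bond, and C5-O9 drops to a single bond.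

The one group that is changed is the aryl group on C5, an atom that gains a bond. In the 2-methoxyphenyl member, this group is a benzene ring with a methoxy group on the ring carbon next to the one joined to C5. In the 3-(trifluoromethyl)phenyl member, it is a benzene ring with a trifluoromethyl group one ring carbon further round. The products of each reaction are acetaldehyde, `C[CH:7]=[O:4]`, and a secondary alcohol: `COc1ccccc1[C@@H:5]([OH:9])C(F)F` in the 2-methoxyphenyl member and `[OH:9][C@@H:5](c1cccc(C(F)(F)F)c1)C(F)F` in the 3-(trifluoromethyl)phenyl member. In each alcohol, C5 carries the former H7, O9 with the former H4, the difluoromethyl group and the aryl group.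

No structure is optimised anew in the solvent model: the geometries are the gas-phase ones; both members' barriers are counted from the separated molecules; all barriers here are electronic energies from one level, B3LYP-D3(BJ)/def2-SVP; which barrier is the lower is said only for gaps over 1.0 kcal/mol.

In the gas phase the calculation gives 15.9 kcal/mol for the 2-methoxyphenyl member and 17.6 kcal/mol for the 3-(trifluoromethyl)phenyl member: the two lie 1.7 kcal/mol apart, and the 2-methoxyphenyl member has the lower barrier.

The 2-methoxyphenyl member's barrier stands at 18.0 kcal/mol and the 3-(trifluoromethyl)phenyl member's at 18.6 kcal/mol in a conductor-like polarizable continuum model of toluene: 0.6 kcal/mol apart, and so too close to call.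

Set against the gas phase, the conductor-like model of toluene moves the 2-methoxyphenyl member's barrier by +2.1 kcal/mol and the 3-(trifluoromethyl)phenyl member's by +1.0 kcal/mol; taken as the 3-(trifluoromethyl)phenyl member's barrier less the 2-methoxyphenyl member's, the gap is +1.7 kcal/mol in the gas phase and +0.6 kcal/mol in the conductor-like model of toluene, a move of 1.1 kcal/mol.

With 271 pairs of 267 reactions of this class counted, 1.4 kcal/mol is the median size of a barrier's move and 0.2 kcal/mol that of a gap's; eight of ten gaps move by 0.5 kcal/mol or less; of the 163 pairs whose gap is called in the gas phase, the order in the conductor-like model of toluene is the same in 144, the reverse in none and too close to call in 19; the class's count takes in this pair too.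

For a further pair of this class, the estimate of the gap in the conductor-like model of toluene is the gap in the gas phase, to within 0.5 kcal/mol in eight cases of ten; the barriers themselves move at least twice as far: 1.4 kcal/mol in the median against 0.2 kcal/mol; what is counted is what the change of medium does to a pair's gap, not the error of the continuum model.

With 1.1 kcal/mol, the move of this pair's gap lies beyond the allowance of 0.5 kcal/mol; the 2-methoxyphenyl member has the lower barrier in the gas phase; in the conductor-like model of toluene the two are too close to call.

How often such an estimate holds was counted on some computed cases of the class; for further cases it may hold less often.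

The gas-phase barriers are better taken from ωB97M-V/def2-TZVP, which on the same geometries gives 24.6 kcal/mol for the 2-methoxyphenyl member and 26.5 kcal/mol for the 3-(trifluoromethyl)phenyl member.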